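How does the step `CCC[CH-:1][N+:4](C)(C)[CH2:9][CH3:2]>>CCC[CH2:1][N:4](C)C.[CH2:9]=[CH2:2]` run: how far have its bonds come at the transition state, and how high is its barrier?

The forecaster pictured the carbanion at C1 reaching over to take H2 from C2. The step drawn here, read from left to right, is an alpha',beta elimination of a free ammonium ylide over five centres, the ylide carbon taking the beta hydrogen, giving an alkene and a tertiary amine. The drawing gives the starting point. In `CCC[CH-:1][N+:4](C)(C)[CH2:9][CH3:2]`, C1 carries the negative charge and is bonded to the positively charged N4. The same nitrogen bears two methyl groups and an ethyl group, and a propyl chain stands on C1. In that ethyl group C9 is the carbon on N4, and C2 is the methyl end that holds H2. The five atoms involved are C1, N4, C9, C2 and H2, in that sequence along the chain. Going across the arrow, H2-C1 forms, H2-C2 breaks and C9-N4 breaks. C2-C9 rises to a double bond. The two carbons leave as `[CH2:9]=[CH2:2]`. N4 stays in the tertiary amine `CCC[CH2:1][N:4](C)C`, with the former H2 now on C1.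

From these structures the forecaster reasoned that the reactant would hold separated charges and that the products would be two closed-shell neutral molecules. It concluded that the step should run strongly downhill. The forecaster argued that a strongly downhill step should have its transition state shifted toward the reactant side. The proton should then be only partly transferred at that point. The forecaster expected H2-C1 to be still fairly long there. It expected C9-N4 to be stretched and clearly weakened but still some way from broken. The forecaster judged that the carbanion would be a strong base. It expected a barrier below that of a typical intermolecular elimination. Its last word was that the transition state would be early.

Now the computed path, geometry first. Where does the moving hydrogen stand? The bond from H2 to C1 settles at an H2-C1 distance of 1.10 Å at the product end of the path. The calculation places the hydrogen at an H2-C1 distance of 2.29 Å at the transition state. The forecast of 1.45 Å for H2-C1 came out 0.84 Å too short. For the bond that H2 must leave, the optimised structures have an H2-C2 distance of 1.10 Å at the reactant end of the path and then an H2-C2 distance of 1.12 Å at the transition state.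

And the carbon-nitrogen bond, which has to open? It starts from a C9-N4 distance of 1.53 Å at the reactant end of the path and stands at a C9-N4 distance of 1.94 Å at the transition state. The forecast of 1.95 Å for C9-N4 came out 0.01 Å too long, which counts as a hit.

Lengths alone leave the electrons out of the account, and the next question concerns them. Charges are IAO charges and bond orders are Wiberg bond orders in the IAO basis, at B3LYP-D3(BJ)/def2-SVP. How strong is each of the three drawn bonds at the top of the path? The computed values are H2-C1 with a bond order of 0.06 at the transition state, H2-C2 with a bond order of 0.89 and C9-N4 with a bond order of 0.52. The link between the two ethyl carbons shows C2-C9 with a bond order of 1.10.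

What do the charges on the two carbons C1 and C9 do along the way? C1 carries -0.53 e on C1 at the reactant end of the path and then -0.35 e on C1 at the transition state. C9 carries -0.14 e on C9 at the reactant end of the path and then -0.29 e on C9 at the transition state.

How far along is each bond, counted from one end of the path to the other? H2-C1 has made 6% of its change in bond order, and H2-C2 has made 6% of its change in bond order. C9-N4 has made 43% of its change in bond order. At the transition state, C9-N4 is further along than H2-C2. On average the three forming and breaking bonds stand at 19% of their change in bond order at the transition state, beside a synchronicity of 0.34 at the transition state. The blind forecast that the transition state would be early holds: the saddle point is early.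

Energies close the answer. Unless something else is named, an energy here is an electronic energy at ωB97M-V/def2-TZVP on geometries from B3LYP-D3(BJ)/def2-SVP in the gas phase, and a barrier is counted from the reactant at its lowest located minimum. Across the whole step the calculation has a reaction energy in electronic energy between the separate, relaxed molecules of the two sides at ωB97M-V/def2-TZVP//B3LYP-D3(BJ)/def2-SVP in the gas phase that comes to -37.0 kcal/mol. How high, finally, is the climb? The answer is a barrier of 14.3 kcal/mol in electronic energy above the reactant at its lowest located minimum at ωB97M-V/def2-TZVP//B3LYP-D3(BJ)/def2-SVP in the gas phase. The blind forecast of 18.0 kcal/mol for the barrier in electronic energy above the reactant at its lowest located minimum at ωB97M-V/def2-TZVP//B3LYP-D3(BJ)/def2-SVP in the gas phase came out 3.7 kcal/mol too high.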